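The step reads `[Pd+:2](<-[OH:3][B-:6](O)([c:4]1ccc(cc1)F)O)(<-[P:5](C(C)(C)C)(C)C(C)(C)C)[c:1]1c(C(=O)N[C@@H]2CCC[C@H](O)C2)noc1-c1ccc(cc1)F>>[Pd:2](<-[OH:3][B:6](O)O)(<-[P:5](C(C)(C)C)(C(C)(C)C)C)([c:4]1ccc(cc1)F)[c:1]1c(onc1C(=O)N[C@H]1C[C@@H](O)CCC1)-c1ccc(cc1)F`. What happens here is an aryl transfer from boron to palladium (a transmetalation). Walking in from the far end, a cyclohexane ring bearing a hydroxyl group carries an amide nitrogen, the carbonyl of that amide sits on an isoxazole ring, and the ring carbon C1, flanked by the amide-bearing carbon and by a carbon with a fluorophenyl group, is bonded to Pd2. The metal, drawn with a positive charge, also holds P5 and O3. P5 belongs to di-tert-butylmethylphosphine. O3 is a hydroxyl oxygen that gives both electrons to Pd2 and is bonded to B6, drawn with a negative charge, which carries two further hydroxyl groups and a second fluorophenyl ring through C4. Each of these aryl rings has its fluorine opposite the point of attachment. C4 already touches Pd2 at the start, though the drawing shows no bond between the two. Pd2-C4 forms and C4-B6 breaks. In the end structure the charges are gone, B6 holds its three oxygens alone, and O3 stays on Pd2. Behind the coordinates and energies stands a neural network potential, OrbMol v2.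

The forecaster read the palladium centre as a cationic, T-shaped arrangement whose open site C4 already partly filled, with the boronate held through O3, and judged the ring of Pd2, O3, B6 and C4 preorganised, little reorganisation being needed beyond sliding C4 from boron onto the metal. It reasoned that three oxygens and an electron-rich aryl group made B6 strongly nucleophilic at C4, and that the charge separation between cationic metal and anionic boronate drove the transfer, especially in the gas phase, which pointed to a modest barrier. Two factors, it thought, kept that barrier from vanishing: the ring was strained, and C4 had to enter opposite P5, a strong donor that weakened and stretched the developing bond. It also weighed the bulky phosphine pressing the fluoroaryl group against the isoxazolyl ligand on C1, the fluorine slightly lowering the nucleophilicity of the migrating ring, and the partial loss of any hydrogen bonding from the boron hydroxyls. For the saddle it pictured a fairly early to central structure, with Pd2-C4 near bonding yet stretched by the phosphine opposite and C4-B6 only moderately elongated. It had boron planarising toward neutral boric acid while O3 stayed on Pd2 and the aryl ring tilted upright.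

Energy comes first, then geometry. Gas-phase electronic energy is meant, counted from the first minimum. The computation returns a barrier of 11.9 kcal/mol. The path was traced from one initial conformer. The guess for the barrier, 10.0 kcal/mol, turned out 1.9 kcal/mol too low. End minus start is 0.4 kcal/mol, too little to call one the lower. The potential aims to copy ωB97M-V in def2-TZVPD.

The geometry can be taken bond by bond around the metal. Around Pd2, C4 faces P5 and O3 faces C1 in the transition structure. At the saddle point Pd2-C4 stands at 2.15 Å; it is 2.35 Å at the start and 2.04 Å at the end. The guess for the forming bond at the saddle point, 2.22 Å, proved 0.07 Å too long. On the boron side, the verdict runs the other way. At the start C4-B6 is 1.66 Å, at the transition state 2.02 Å. For the breaking bond at the saddle point the forecast was 1.86 Å, 0.16 Å too short. The remaining edges of the ring and the boron centre complete the picture. Pd2-O3 is 2.12 Å at the start and 2.15 Å in the transition structure. B6-O3 is 1.55 Å at the start, 1.47 Å at the saddle point and 1.40 Å at the end. The sum of the three oxygen-boron-oxygen angles at B6 moves from 329° through 343° at the transition state to 360°. C1 lies outside the ring, and its bond to the metal closes the account. Pd2-C1 stands at 1.98 Å in the transition state, against 1.98 Å at the start and 1.97 Å at the end. The other steps of the cycle were left out.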